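`C[CH2:5][OH:1].C[C:3](Cc1ccco1)=[O:2]`

Notes to self: read the drawing before anything else. In the alcohol, C5 carries a methyl group, O1, H5 and one more hydrogen, and H1 sits on O1. In the ketone, C3 is the carbonyl carbon, double-bonded to O2, with a methyl group on one side and on the other a methylene that leads to a five-membered ring with one ring oxygen. The whole reaction as drawn: `C[CH2:5][OH:1].C[C:3](Cc1ccco1)=[O:2]>>C[CH:5]=[O:1].C[C@@H:3](Cc1ccco1)[OH:2]`. As drawn, from left to right, this step is an uncatalysed transfer of two hydrogens from an alcohol to a carbonyl group. Reading the two sides against each other, H5 moves from C5 to C3 and H1 moves from O1 to O2. H5-C3 and H1-O2 form, while H5-C5 and O1-H1 break. C5-O1 rises to a double bond and C3-O2 drops to a single bond.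

The forecaster reasoned that a step with no metal or acid to polarise the carbonyl would demand a compressed cyclic geometry. It also expected a considerable loss of carbonyl stabilisation at the transition state. The forecaster judged this to be among the harder concerted processes, and it guessed a figure for the barrier from there. The forecaster argued that the exchange should be close to thermoneutral. Since the two ends should lie close, the transition state should sit roughly midway. The proton relay between O1 and O2 was thought to be the easier motion. The forecaster expected O1-H1 to change before H5-C5. Both motions should stay coupled in one smooth stage.

Two conventions for reading what comes next. Energies are given in electronic energy at B3LYP-D3(BJ)/def2-SVP in the gas phase and a barrier is counted from the complex of the two partners, unless something else is named. By bond order is meant the Wiberg bond order in the IAO basis, by charge the IAO charge.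

The atoms to watch are H5 and H1: the point at 5% of the stretch of the path in which the bonds change has an electronic energy at B3LYP-D3(BJ)/def2-SVP in the gas phase of 11.3 kcal/mol above the complex of the two partners, with 1.90 Å for H5-C3 (bond order 0.05), 1.62 Å for H1-O2 (0.11), 1.11 Å for H5-C5 (0.89), 0.98 Å for O1-H1 (0.76).

Where does the transition state lie? The transition state lies at 49% of the stretch of the path in which the bonds change. On its position in terms of the bonds: the blind forecast that the transition state would be central holds: early or late is judged here by the bond orders: on average the four forming and breaking bonds have come 50% of their way at the transition state (early under 40%, late over 60%), which makes it central; the place on the way, in per cent of the stretch, is a second measure. How high is that saddle point? It comes to a barrier of 36.0 kcal/mol at ωB97M-V/def2-TZVP//B3LYP-D3(BJ)/def2-SVP in the gas phase, in electronic energy, above the complex of the two partners. Beside that figure stands a barrier of 31.3 kcal/mol at B3LYP-D3(BJ)/def2-SVP in the gas phase, in electronic energy, above the complex of the two partners. The blind forecast of 42.0 kcal/mol for the barrier in electronic energy above the complex of the two partners at B3LYP-D3(BJ)/def2-SVP in the gas phase lies 10.7 kcal/mol over the calculated value.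

Do the bonds change together or one after the other? Along the path H1-O2 and H5-C3 change together. The blind forecast that O1-H1 would change before H5-C5 along the path stays open: the calculation does not settle it. As for the shape of the path, the forecast that the path would run in one stage holds: along the path the bonds change in one stage.

Now H5-C3 and H1-O2 once more, with the two breaking bonds H5-C5 and O1-H1 beside them: the point at 51% of the stretch of the path in which the bonds change has an electronic energy at B3LYP-D3(BJ)/def2-SVP in the gas phase of 31.0 kcal/mol above the complex of the two partners, with 1.32 Å for H5-C3 (bond order 0.50), 1.15 Å for H1-O2 (0.49), 1.37 Å for H5-C5 (0.42), 1.23 Å for O1-H1 (0.39).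

Then the path goes on beyond the point at 51% of that stretch: the energy there is still 28.4 kcal/mol above the minimum at the product end of the path. The calculation gives a reaction energy of 2.6 kcal/mol at B3LYP-D3(BJ)/def2-SVP in the gas phase, in electronic energy, between the minima at the two ends of the path.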